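`[CH3:9][C@@H:6]1[N:10]([CH2:3][C@H:1]([c:5]2n3c(c(n2)-c2c(cc(cc2)C(=O)Nc2cc(C(F)(F)F)ccn2)F)c(N)ncc3)[CH2:2][CH2:7]1)[C:4]([CH3:8])=O`

The moving part is the ring C3-C1-C2-C7-C6-N10 of this molecule: `[CH3:9][C@@H:6]1[N:10]([CH2:3][C@H:1]([c:5]2n3c(c(n2)-c2c(cc(cc2)C(=O)Nc2cc(C(F)(F)F)ccn2)F)c(N)ncc3)[CH2:2][CH2:7]1)[C:4]([CH3:8])=O`. Its nitrogen N10 carries an acetyl group through C4, C6 carries the methyl carbon C9, and C1 bonds to C5 of a fused heteroaromatic unit. The step is a piperidine ring moving out of its chair. The chair is the one in which C5 on C1 is equatorial and C9 on C6 is axial. The source of energies and coordinates is the neural network potential OrbMol v2.

The forecaster began from the acetyl group on N10, which it took to hold the nitrogen flat and to press, through the partial double bond to C4, on whatever sat beside it. An equatorial methyl on C6 would have clashed in-plane with that acetyl group, and this was taken as the reason for the axial position of C9, with the heteroaryl group on C1 resting equatorial in the same comfortable chair. Leaving the chair meant forcing the torsions along C1-C2-C7-C6 through near-eclipsing, and the flattened segment at the nitrogen seemed to make a half-chair-like transition state a little cheaper than in cyclohexane. That saving was judged partly offset, as the methyl had to stay pseudoaxial and the heteroaryl group pseudoequatorial, which restricted the available twist forms, and the barrier was set just under the cyclohexane value. The twist-boat at the end was thought to lose the staggering yet relieve the contacts of C9 with the axial hydrogens on C2 and C3, and the amide plane was thought to tolerate the twist, which put its penalty somewhat under the usual value for a simple ring of this kind. The acetyl rotamer was taken as unchanged and the remote aryl amide as a spectator.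

The potential stands in for ωB97M-V with def2-TZVPD. From the chair the ring passes to a boat-like form. The zero is the first minimum, with gas-phase electronic energy. The path crosses a saddle point 8.9 kcal/mol above the start. The path was followed from one initial conformer. The forecast of 9.8 kcal/mol for the barrier turned out 0.9 kcal/mol too high. The step ends 3.8 kcal/mol above its start, which leaves 5.1 kcal/mol for the reverse step. The guess of 4.5 kcal/mol for end minus start turned out 0.7 kcal/mol too high. In the chair the total pucker of the ring is 0.55 Å, at the transition state 0.57 Å, in the boat-like form 0.73 Å. The sum of the three bond angles at N10 reads 359° at the transition state, against about 360° in the chair and about 360° in the boat-like form, and at the saddle point the departure from flat about C4-N10 comes to about 10°. A chair with an axial group need not be the lower of the ring's two chairs. The inverted chair lies beyond this step and was not computed.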